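What can be read off `C[Si](C)(C)/[CH:2]=[CH:9]/[CH2:5][O:1][CH:6]=[CH2:7]` before any energy is asked for? C2 bears a trimethylsilyl group and is drawn with a double bond to C9. C9 is joined to the methylene carbon C5, and C5 hangs on the ether oxygen O1. On the other side of O1 stands a vinyl group, C6 with its terminal methylene C7. In the product `C[Si](C)(C)[C@@H:2]([CH2:7][CH:6]=[O:1])[CH:9]=[CH2:5]` the silyl group still sits on C2, which now also bears a vinyl group and a chain ending in an aldehyde.

Which bonds have to change to get there? C7-C2 forms. O1-C5 breaks. C6-O1 rises to a double bond, and so does C5-C9. C7-C6 drops to a single bond, and so does C9-C2. At the saddle point the reacting atoms form a ring of six atoms, in a chair shape.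

What must be fixed before a barrier means anything? Here what follows is electronic energy at B3LYP-D3(BJ)/def2-SVP in the gas phase wherever nothing else is named, with each barrier counted from the reactant at its lowest located minimum. That level is also the one at which the saddle point and the minima on both sides were optimised; every other level enters as a single point on those geometries.

How much does the number depend on the level that is named beside it? Take the other levels one by one. In electronic energy in the gas phase, the change from B3LYP-D3(BJ)/def2-SVP to PBE0-D3(BJ)/def2-SVP//B3LYP-D3(BJ)/def2-SVP raises the barrier, counted from the reactant at its lowest located minimum, by 3.0 kcal/mol. With the other basis set, in electronic energy in the gas phase, the change from B3LYP-D3(BJ)/def2-SVP to PBE0-D3(BJ)/def2-TZVP//B3LYP-D3(BJ)/def2-SVP raises the barrier, counted from the reactant at its lowest located minimum, by 2.1 kcal/mol. Next in line, in electronic energy in the gas phase, the change from B3LYP-D3(BJ)/def2-SVP to ωB97X-D/def2-SVP//B3LYP-D3(BJ)/def2-SVP raises the barrier, counted from the reactant at its lowest located minimum, by 7.2 kcal/mol. Again with the other basis set, in electronic energy in the gas phase, the change from B3LYP-D3(BJ)/def2-SVP to ωB97X-D/def2-TZVP//B3LYP-D3(BJ)/def2-SVP raises the barrier, counted from the reactant at its lowest located minimum, by 6.3 kcal/mol. For the remaining one, in electronic energy in the gas phase, the change from B3LYP-D3(BJ)/def2-SVP to ωB97M-V/def2-TZVP//B3LYP-D3(BJ)/def2-SVP raises the barrier, counted from the reactant at its lowest located minimum, by 5.8 kcal/mol.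

How high, then, is the barrier itself in each case? The starting value is a 26.9 kcal/mol barrier in electronic energy above the reactant at its lowest located minimum at B3LYP-D3(BJ)/def2-SVP in the gas phase. The calculation then gives a 29.9 kcal/mol barrier in electronic energy above the reactant at its lowest located minimum at PBE0-D3(BJ)/def2-SVP//B3LYP-D3(BJ)/def2-SVP in the gas phase. Beside it stands a 28.9 kcal/mol barrier in electronic energy above the reactant at its lowest located minimum at PBE0-D3(BJ)/def2-TZVP//B3LYP-D3(BJ)/def2-SVP in the gas phase. The next single point yields a 34.1 kcal/mol barrier in electronic energy above the reactant at its lowest located minimum at ωB97X-D/def2-SVP//B3LYP-D3(BJ)/def2-SVP in the gas phase. Its partner is a 33.1 kcal/mol barrier in electronic energy above the reactant at its lowest located minimum at ωB97X-D/def2-TZVP//B3LYP-D3(BJ)/def2-SVP in the gas phase. The list of barriers closes with a 32.7 kcal/mol barrier in electronic energy above the reactant at its lowest located minimum at ωB97M-V/def2-TZVP//B3LYP-D3(BJ)/def2-SVP in the gas phase.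

And where does the product lie against the reactant? The geometry's own level has a reaction energy of -17.3 kcal/mol in electronic energy between the separate, relaxed molecules of the two sides at B3LYP-D3(BJ)/def2-SVP in the gas phase. The single points come to a reaction energy of -18.3 kcal/mol in electronic energy between the separate, relaxed molecules of the two sides at PBE0-D3(BJ)/def2-SVP//B3LYP-D3(BJ)/def2-SVP in the gas phase. Then comes a reaction energy of -15.9 kcal/mol in electronic energy between the separate, relaxed molecules of the two sides at PBE0-D3(BJ)/def2-TZVP//B3LYP-D3(BJ)/def2-SVP in the gas phase. After that the computed value is a reaction energy of -18.3 kcal/mol in electronic energy between the separate, relaxed molecules of the two sides at ωB97X-D/def2-SVP//B3LYP-D3(BJ)/def2-SVP in the gas phase. The same question finds a reaction energy of -16.1 kcal/mol in electronic energy between the separate, relaxed molecules of the two sides at ωB97X-D/def2-TZVP//B3LYP-D3(BJ)/def2-SVP in the gas phase. The remaining entry is a reaction energy of -16.2 kcal/mol in electronic energy between the separate, relaxed molecules of the two sides at ωB97M-V/def2-TZVP//B3LYP-D3(BJ)/def2-SVP in the gas phase.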